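Question: for the step `N[C@@H:8](CCO)[C:7]#[N:9]>>N[C@@H:8](CCO)[N+:9]#[C-:7]`, how high is the barrier, and by how much does that number move when the level of theory is changed while the structures are kept?

The bonds change in a ring of three atoms, C8, C7 and N9, and this ring exists at the saddle point alone. In the reactant `N[C@@H:8](CCO)[C:7]#[N:9]` the cyano group hangs on the stereocentre C8 through its carbon C7, and N9 is the free end of the triple bond. In the product `N[C@@H:8](CCO)[N+:9]#[C-:7]` the same two-atom unit is turned round. N9 is now attached to C8 and carries a formal positive charge, while C7 is the free end and carries a formal negative charge. Two bonds change in this single step: C8-C7 breaks and C8-N9 forms. The triple bond between C7 and N9 is drawn triple on both sides. The amino group and the hydroxyethyl chain on C8 stand unchanged in both structures, and C8 keeps its drawn configuration.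

The saddle point and the minima on both sides of it were optimised at B3LYP-D3(BJ)/def2-SVP in the gas phase; each other level is a single point on those structures. As for the convention of the energies, barriers are counted from the minimum at the reactant end of the path; unless something else is named they are given in electronic energy, in the gas phase, at B3LYP-D3(BJ)/def2-SVP.

How high is the climb to the three-membered ring at each level? The calculation finds that, with the saddle point and the minima on both sides kept as optimised at B3LYP-D3(BJ)/def2-SVP, the barrier in electronic energy above the minimum at the reactant end of the path in the gas phase comes to 42.6 kcal/mol at B3LYP/def2-SVP, 41.8 kcal/mol at ωB97M-V/def2-TZVP and 41.1 kcal/mol at B3LYP-D3(BJ)/def2-SVP.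

What does the step cost from one end of the path to the other? At the level of the optimisation the calculation gives a reaction energy of 15.3 kcal/mol in electronic energy between the minima at the two ends of the path at B3LYP-D3(BJ)/def2-SVP in the gas phase. Leaving the dispersion term out gives a reaction energy of 15.7 kcal/mol in electronic energy between the minima at the two ends of the path at B3LYP/def2-SVP//B3LYP-D3(BJ)/def2-SVP in the gas phase. The third level gives a reaction energy of 15.8 kcal/mol in electronic energy between the minima at the two ends of the path at ωB97M-V/def2-TZVP//B3LYP-D3(BJ)/def2-SVP in the gas phase.

What remains is how the barrier shifts against the level of the optimisation. For the dispersion term the calculation finds that, at B3LYP-D3(BJ)/def2-SVP, in electronic energy, the D3(BJ) dispersion term lowers the barrier, counted from the minimum at the reactant end of the path, by 1.5 kcal/mol. For the change of functional and basis set it finds that going from B3LYP-D3(BJ)/def2-SVP to ωB97M-V/def2-TZVP//B3LYP-D3(BJ)/def2-SVP, in electronic energy in the gas phase, moves the barrier, counted from the minimum at the reactant end of the path, by 0.7 kcal/mol, which counts as about the same.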